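Nothing is taken on trust here, so begin with what the drawing shows at the reactant end of the path, where every bond is still as drawn. The reactant is `C/[C:8](=[NH+:2]/[CH2-:9])[C@:5]1(O)C[NH:6]1`. It holds a three-membered ring made of C5, a methylene carbon and N6. C5 also bears a hydroxyl group and is joined to C8. C8 carries a methyl group and is doubly bonded to N2, which has a formal positive charge. N2 in turn holds the methylene end C9, which has the formal negative charge. The product is `C[C:8]1=[C:5](O)C[NH:6][CH2:9][NH:2]1`, a six-membered ring.

What has to happen between the two drawings? C9-N6 forms. N6-C5 breaks, and the three-membered ring is gone with it. C5-C8, drawn single in the reactant, rises to a double bond in the product, and C8-N2 drops to a single bond. The reacting atoms C9, N2, C8, C5 and N6 make a ring of five at the transition state.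

The drawings leave several things open. Do the two changes at N6 go hand in hand, or one after the other? Where on the way does the transition state lie? How high is the climb?

To answer any of this, a measure of a bond is needed: bond orders are Wiberg bond orders in the IAO basis. An energy scale is needed too: the level is B3LYP-D3(BJ)/def2-SVP in the gas phase and the energies are given in electronic energy, unless something else is named; a barrier is counted from the minimum at the reactant end of the path.

Look now at N6 and its two partners near the start of the stretch, the distant C9 and the ring neighbour C5. The calculation gives that at 2% of the stretch of the path in which the bonds change the electronic energy at B3LYP-D3(BJ)/def2-SVP in the gas phase is 25.2 kcal/mol above the minimum at the reactant end of the path, with C9-N6 at 2.34 Å (bond order 0.11), N6-C5 at 1.47 Å (0.93).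

The next thing to know is where the top stands. According to the calculation, the transition state lies at 37% of the stretch of the path in which the bonds change. By the same measure, judged by how far the bond changes have come, the transition state is early.

How much does it cost to get there? The calculation gives a 34.2 kcal/mol barrier in electronic energy above the minimum at the reactant end of the path at B3LYP-D3(BJ)/def2-SVP in the gas phase. A sceptic asks for a second opinion on that figure, and a second calculation on the same geometry gives a 28.9 kcal/mol barrier in electronic energy above the minimum at the reactant end of the path at ωB97M-V/def2-TZVP//B3LYP-D3(BJ)/def2-SVP in the gas phase.

Now the question of sequence. The calculation finds that C9-N6 reaches half of its change at 37% of the stretch of the path in which the bonds change. For the ring bond, N6-C5 reaches half of its change at 70% of that stretch. As for the sequence itself, along the path C9-N6 changes before N6-C5.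

Is there a resting place anywhere between the two changes? The calculation finds that the path runs in one stage.

What remains is to check the same two contacts of N6 close to the product end, where the six-membered ring is to be looked for. There the calculation gives that at 96% of the stretch of the path in which the bonds change the electronic energy at B3LYP-D3(BJ)/def2-SVP in the gas phase is 4.5 kcal/mol above the minimum at the reactant end of the path, with C9-N6 at 1.46 Å (bond order 0.99), N6-C5 at 2.07 Å (0.14).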